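On the diene `COC/[CH:8]=[CH:7]/[CH:4]=[CH:1]/C` the two ends carry different groups. C1 carries a methyl group, C8 carries a methoxymethyl group, and the inner carbons C4 and C7 carry only hydrogen. The partner is the aldehyde `FC(F)C[CH:5]=[O:9]`: the carbonyl carbon C5 carries a hydrogen and a difluoroethyl group, and O9 is the carbonyl oxygen.

An aldehyde can add across the two ends of this diene in two orientations, each with an endo and an exo form. That gives four paths. Path 2 is drawn as `COC/[CH:8]=[CH:7]/[CH:4]=[CH:1]/C.FC(F)C[CH:5]=[O:9]>>COC[C@H:8]1[CH:7]=[CH:4][C@@H:1](C)[C@H:5](CC(F)F)[O:9]1`: C1-C5 forms and C8-O9 forms, through an exo transition state with a ring of six reacting atoms. Path 1 makes the same two bonds through an endo transition state and gives the product `COC[C@@H]1C=C[C@H](C)[C@H](CC(F)F)O1`. Paths 3 and 4 turn the aldehyde round, as in `COC/[CH:8]=[CH:7]/[CH:4]=[CH:1]/C.FC(F)C[CH:5]=[O:9]>>COC[C@@H:8]1[CH:7]=[CH:4][C@H:1](C)[O:9][C@@H:5]1CC(F)F`: C8-C5 forms and C1-O9 forms. Path 3 is endo, and path 4 is exo and gives the product `COC[C@@H:8]1[CH:7]=[CH:4][C@H:1](C)[O:9][C@H:5]1CC(F)F`. On every path C5-O9 drops to a single bond, C4-C7 rises to a double bond, and C1-C4 and C7-C8 drop to single bonds.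

The forecaster reasoned that the methyl group on C1 would act as a donor and would put the largest occupied-orbital coefficient on C8. It reasoned that the methoxymethyl group on C8 would do little to counter this. It reasoned that the electrophilic carbon C5 should therefore bond to C8, and that O9 should close onto C1. The forecaster thought that a partial positive charge would be better stabilized on the methyl-bearing C1. The forecaster expected that paths 3 and 4 would have lower barriers than paths 1 and 2. It reasoned that the saturated difluoroethyl group would offer no pi system to help an endo approach. The forecaster expected that the exo path of each pair would have the lower barrier, with that gap smaller than the gap between the pairs.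

Unless the sentence names something else, read every energy as electronic energy at ωB97M-V/def2-TZVP on geometries from B3LYP-D3(BJ)/def2-SVP in the gas phase and every barrier as measured from the separated molecules. On the four barriers: the blind forecast that the barriers would rise in the order path 4, path 3, path 2 and path 1 does not hold: in rising order of the barrier in electronic energy above the separated molecules at ωB97M-V/def2-TZVP//B3LYP-D3(BJ)/def2-SVP in the gas phase: path 3, 20.6 kcal/mol, and path 1, 21.2 kcal/mol, about the same; path 4, 22.6 kcal/mol, and path 2, 23.1 kcal/mol, about the same.

Set side by side, the barrier in electronic energy above the separated molecules at ωB97M-V/def2-TZVP//B3LYP-D3(BJ)/def2-SVP in the gas phase of path 3 and that of path 1 lie 0.6 kcal/mol apart, which counts as about the same. Path 3 and path 1 lie too close to name a winner. Beside path 2 and path 4, the barrier in electronic energy above the separated molecules at ωB97M-V/def2-TZVP//B3LYP-D3(BJ)/def2-SVP in the gas phase of path 3 lies 2.5 kcal/mol below that of path 2, and the barrier in electronic energy above the separated molecules at ωB97M-V/def2-TZVP//B3LYP-D3(BJ)/def2-SVP in the gas phase of path 3 lies 2.0 kcal/mol below that of path 4. Over the four paths the calculation gives a range of 2.5 kcal/mol between the lowest and the highest value of the barrier in electronic energy above the separated molecules at ωB97M-V/def2-TZVP//B3LYP-D3(BJ)/def2-SVP in the gas phase in the series.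

What do the transition states look like? The bond orders are of Wiberg's kind, in the IAO basis, at B3LYP-D3(BJ)/def2-SVP. The transition state is central in all four paths.

Start with path 1, where the carbon-carbon bond is C1-C5 and the carbon-oxygen bond is C8-O9. C1-C5 has covered 48% of the way to its product bond order at the transition state of path 1, and C8-O9 has covered 34% of the way to its product bond order. On average the two forming bonds stand at 41% of their change in bond order. That structure has a synchronicity of 0.83 at the transition state of path 1.

Path 2 makes the same two bonds from the exo arrangement. C1-C5 has covered 49% of the way to its product bond order at the transition state of path 2, and C8-O9 has covered 36% of the way to its product bond order. On average the two forming bonds stand at 43% of their change in bond order. That structure has a synchronicity of 0.85 at the transition state of path 2.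

Turn to path 3, where C8-C5 is the carbon-carbon bond and C1-O9 the carbon-oxygen bond. C8-C5 has covered 52% of the way to its product bond order at the transition state of path 3, and C1-O9 has covered 34% of the way to its product bond order. At the transition state of path 3, C8-C5 is further along than C1-O9. On average the two forming bonds stand at 43% of their change in bond order at the transition state of path 3. That structure has a synchronicity of 0.80 at the transition state of path 3.

Path 4 has those two bonds in the exo arrangement. C8-C5 has covered 49% of the way to its product bond order at the transition state of path 4, and C1-O9 has covered 36% of the way to its product bond order. On average the two forming bonds stand at 42% of their change in bond order. That structure has a synchronicity of 0.86 at the transition state of path 4.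

Now the products. Each holds a ring with O9 in it and a double bond at C4-C7. In rising order of the reaction energy in electronic energy between the separate, relaxed molecules of the two sides at ωB97M-V/def2-TZVP//B3LYP-D3(BJ)/def2-SVP in the gas phase: path 3, -31.8 kcal/mol; path 2, -29.7 kcal/mol, and path 1, -29.4 kcal/mol, and path 4, -29.0 kcal/mol, about the same.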